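`C/[N:4]=[CH:5]/[O:2][C:8](=O)C1CCC1`

N4-C8 has to be made and O2-C8 has to be broken in the reaction `C/[N:4]=[CH:5]/[O:2][C:8](=O)C1CCC1>>C[N:4]([CH:5]=[O:2])[C:8](=O)C1CCC1`. As drawn, from left to right, this step is a Mumm rearrangement. On the left stands an acyl imidate: N4 carries a methyl group and is double-bonded to C5, C5 carries one hydrogen and is single-bonded to O2, and O2 is single-bonded to the acyl carbon C8. C8 carries a doubly bonded oxygen without a label and a cyclobutane ring, attached through one ring carbon. The ring on the acyl group has four carbons. On the right stands an imide: N4 is single-bonded to three carbons, those of the methyl group, C5 and C8. C5 is a formyl carbon, double-bonded to O2 and carrying one hydrogen, and C8 is the carbonyl carbon of the cyclobutanecarbonyl group. New on the product side is N4-C8, between the nitrogen and the acyl carbon. Gone is O2-C8, and the acyl carbon passes from O2 to N4. In the same step C5-O2 rises to a double bond and C5-N4 drops to a single bond. The two molecules are isomers, with no formal charge on any atom. All energies are electronic energies in the gas phase; one set of geometries, optimised at B3LYP-D3(BJ)/def2-SVP, serves both levels; by reaction energy is meant the difference between the reactant and the product, each at its lowest located minimum. This step's reaction energy reads -21.4 kcal/mol at B3LYP/def2-SVP and -22.5 kcal/mol at B3LYP-D3(BJ)/def2-SVP; that is a shift of -1.1 kcal/mol. Within the class, over 147 counted steps, the same change of level shifts the reaction energy by -2.5 kcal/mol in the median, by -3.3 kcal/mol to -1.1 kcal/mol in eight of ten; this step, one of those counted, lies at the upper end of that span. For a further step of this class, the estimate of the reaction energy at B3LYP-D3(BJ)/def2-SVP is the value at B3LYP/def2-SVP less 2.5 kcal/mol, with a margin of 1.4 kcal/mol, that span's farthest reach from its median; what the margin covers is the shift's spread among the counted steps, not the error of either level. Worked on this step, -21.4 kcal/mol less 2.5 kcal/mol makes -23.9 kcal/mol; the value computed at B3LYP-D3(BJ)/def2-SVP is -22.5 kcal/mol, 1.4 kcal/mol away, inside the margin.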